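`COc1cccc([C@H:9]([CH2:1][CH:2]=[CH2:6])[CH:8]=[CH2:3])c1>>COc1cccc(/[CH:9]=[CH:8]/[CH2:3][CH2:6][CH:2]=[CH2:1])c1`

`c1ccc(O[C@H:9]([CH2:1][CH:2]=[CH2:6])[CH:8]=[CH2:3])cc1>>c1ccc(O/[CH:9]=[CH:8]/[CH2:3][CH2:6][CH:2]=[CH2:1])cc1`

Each of the two reactions drawn here, read from left to right, is a Cope rearrangement.

What stays the same in both reactions is the reacting skeleton: a chain of six carbon atoms, C6, C2, C1, C9, C8 and C3 in that order, with a terminal double bond at each end, C6-C2 and C8-C3. In each reactant, C9 is a stereocentre that carries an allyl arm through C1, a vinyl group through C8, one hydrogen and the group that varies. In the 3-methoxyphenyl member and the phenoxy member alike, a new bond forms between C6 and C3, and C1-C9 breaks. C2-C1 and C9-C8 each rise to a double bond, while C6-C2 and C8-C3 each drop to a single bond. The one group that is changed sits on C9, an atom of the bond that breaks. In the 3-methoxyphenyl member, C9 is bonded directly to a carbon of a benzene ring, and the methoxy group on that ring stands meta to C9. In the phenoxy member, C9 is bonded to an oxygen atom that carries an unsubstituted phenyl ring. Each product is an open-chain diene with a terminal C2-C1 double bond and a C9-C8 double bond drawn trans, with the varied group on C9.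

The energies at both levels rest on the geometries optimised at B3LYP-D3(BJ)/def2-SVP; every barrier below is an electronic energy in the gas phase; two barriers that lie 1.0 kcal/mol or less apart count as too close to call; for either member a barrier is the height above the reactant at its lowest located minimum.

The barriers at B3LYP/def2-SVP are 30.5 kcal/mol for the 3-methoxyphenyl member and 34.2 kcal/mol for the phenoxy member: the 3-methoxyphenyl member has the lower barrier, by 3.7 kcal/mol.

At B3LYP-D3(BJ)/def2-SVP, the 3-methoxyphenyl member has a barrier of 28.1 kcal/mol and the phenoxy member one of 31.8 kcal/mol: the 3-methoxyphenyl member has the lower barrier, by 3.7 kcal/mol.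

From B3LYP/def2-SVP to B3LYP-D3(BJ)/def2-SVP the 3-methoxyphenyl member's barrier moves by -2.4 kcal/mol and the phenoxy member's by -2.4 kcal/mol: taken as the phenoxy member's barrier less the 3-methoxyphenyl member's, the gap is +3.7 kcal/mol before the change and after, the same to the tenth.

Across 279 counted pairs of 226 reactions in this class, a single barrier moves by a median of 2.6 kcal/mol, the gap of a pair by a median of 0.5 kcal/mol, signs left aside; eight of ten gaps stay within 0.9 kcal/mol; of the 174 pairs with a called gap at B3LYP/def2-SVP the order is the same at B3LYP-D3(BJ)/def2-SVP for 150, the other way round for 1 and too close to call for 23; this pair is among those counted.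

Where a further pair of the class comes in, the estimate of the gap at B3LYP-D3(BJ)/def2-SVP is the gap at B3LYP/def2-SVP, to within 0.9 kcal/mol in eight cases of ten; against a gap's 0.5 kcal/mol, a barrier's own median move is 2.6 kcal/mol: twice as much or more; these numbers leave aside how near either level comes to the truth.

Worked on this pair: a move of 0.0 kcal/mol, within the allowance of 0.9 kcal/mol; the pair's order holds: the 3-methoxyphenyl member has the lower barrier at B3LYP/def2-SVP and at B3LYP-D3(BJ)/def2-SVP.

How often such an estimate holds was counted on some computed cases of the class; for further cases it may hold less often.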